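Question: how does `CS[C:6](=[S:3])[O:5][CH2:7][CH:9]1CCCC1` split into `CSC(=O)S` and `C=C1CCCC1`, and what barrier does each level of theory give for the step?

At the saddle point the reacting atoms form a ring of six atoms: S3, C6, O5, C7, C9 and H9. The ring can be read off the labelled reaction `CS[C:6](=[S:3])[O:5][CH2:7][CH:9]1CCCC1>>CS[C:6]([SH:3])=[O:5].C1CC[C:9](=[CH2:7])C1`. S3 is doubly bonded to C6, C6 carries O5, O5 is bonded to the methylene carbon C7, and C7 is attached to C9, the carbon of the five-membered carbocycle that bears H9. Around this ring H9-S3 forms, while H9-C9 breaks and C7-O5 breaks. C9-C7 rises to a double bond, O5-C6 rises to a double bond, and C6-S3 drops to a single bond. One molecule becomes two, and the methylsulfanyl group on C6 and the other four carbons of the carbocycle are bonded as they were.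

What remains open is how high the barrier is, what the step costs or yields overall, and how the numbers differ when other levels are applied to the same optimised structures. The convention comes before the energies: the level is B3LYP-D3(BJ)/def2-SVP in the gas phase and the energies are given in electronic energy, unless something else is named; a barrier is counted from the reactant at its lowest located minimum.

The optimisation yields a 37.6 kcal/mol barrier in electronic energy above the reactant at its lowest located minimum at B3LYP-D3(BJ)/def2-SVP in the gas phase. For the overall change the same structures give a 12.3 kcal/mol reaction energy in electronic energy between the separate, relaxed molecules of the two sides at B3LYP-D3(BJ)/def2-SVP in the gas phase.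

Now the single points, level by level. The calculation finds a 46.9 kcal/mol barrier in electronic energy above the reactant at its lowest located minimum at M06-2X/6-31G(d)//B3LYP-D3(BJ)/def2-SVP in the gas phase, and set against B3LYP-D3(BJ)/def2-SVP, M06-2X/6-31G(d)//B3LYP-D3(BJ)/def2-SVP raises the barrier, counted from the reactant at its lowest located minimum, by 9.3 kcal/mol, both in electronic energy in the gas phase. With it comes an 18.4 kcal/mol reaction energy in electronic energy between the separate, relaxed molecules of the two sides at M06-2X/6-31G(d)//B3LYP-D3(BJ)/def2-SVP in the gas phase.

The next level returns a 45.2 kcal/mol barrier in electronic energy above the reactant at its lowest located minimum at M06-2X/def2-TZVP//B3LYP-D3(BJ)/def2-SVP in the gas phase. As for the shift, set against B3LYP-D3(BJ)/def2-SVP, M06-2X/def2-TZVP//B3LYP-D3(BJ)/def2-SVP raises the barrier, counted from the reactant at its lowest located minimum, by 7.5 kcal/mol, both in electronic energy in the gas phase. Its overall change is an 11.4 kcal/mol reaction energy in electronic energy between the separate, relaxed molecules of the two sides at M06-2X/def2-TZVP//B3LYP-D3(BJ)/def2-SVP in the gas phase.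

Then come the two single points named after a third functional. One has a 43.7 kcal/mol barrier in electronic energy above the reactant at its lowest located minimum at ωB97X-D/def2-SVP//B3LYP-D3(BJ)/def2-SVP in the gas phase; set against B3LYP-D3(BJ)/def2-SVP, ωB97X-D/def2-SVP//B3LYP-D3(BJ)/def2-SVP raises the barrier, counted from the reactant at its lowest located minimum, by 6.0 kcal/mol, both in electronic energy in the gas phase. The other has a 41.2 kcal/mol barrier in electronic energy above the reactant at its lowest located minimum at ωB97X-D/6-311+G(d,p)//B3LYP-D3(BJ)/def2-SVP in the gas phase; set against B3LYP-D3(BJ)/def2-SVP, ωB97X-D/6-311+G(d,p)//B3LYP-D3(BJ)/def2-SVP raises the barrier, counted from the reactant at its lowest located minimum, by 3.6 kcal/mol, both in electronic energy in the gas phase.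

The remaining level puts the step at a 43.4 kcal/mol barrier in electronic energy above the reactant at its lowest located minimum at ωB97M-V/def2-TZVP//B3LYP-D3(BJ)/def2-SVP in the gas phase. Here set against B3LYP-D3(BJ)/def2-SVP, ωB97M-V/def2-TZVP//B3LYP-D3(BJ)/def2-SVP raises the barrier, counted from the reactant at its lowest located minimum, by 5.7 kcal/mol, both in electronic energy in the gas phase.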